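In the furan `CO[c:6]1[cH:8][cH:3][cH:5]o1`, C6 carries a methoxy group and stands next to the ring oxygen, while C5, on the other side of that oxygen, carries a hydrogen. In the aldehyde `[O:9]=[CH:7]Cc1ccccc1F`, C7 is double-bonded to O9 and bears a methylene group, which links it to an ortho-fluorophenyl ring. The step as drawn is `CO[c:6]1o[cH:5][cH:3][cH:8]1.Fc1ccccc1C[CH:7]=[O:9]>>CO[C@@:6]12O[C@@H:5]([CH:3]=[CH:8]1)[O:9][C@@H:7]2Cc1ccccc1F`. The step drawn here, read from left to right, is a hetero-Diels-Alder reaction of a diene with a heterodienophile. C6-C7 and C5-O9 are new bonds, C3-C8 rises to a double bond, and C3-C5, C6-C8 and C7-O9 drop to single bonds. The ring oxygen remains bonded to C5 and C6 and becomes a bridge between them. The path is the exo one, and the reacting atoms form a ring of six atoms at the transition state.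

The forecaster reasoned that the furan must give up the stabilisation of its ring. It also argued that a carbon-oxygen pi bond is stronger to break than a carbon-carbon one. Both costs should reduce the driving force. Oxygen lone pairs at C5 and C6 should return some stabilisation in the product. The methoxy group should raise the filled frontier orbital of the furan and lower the barrier. The fluorinated ring should slightly sharpen the electrophilicity of C7. On balance, the reaction should end downhill.

How high is the saddle point? For the energies, unless the sentence names something else, read every energy as electronic energy at ωB97M-V/def2-TZVP on geometries from B3LYP-D3(BJ)/def2-SVP in the gas phase and every barrier as measured from the separated molecules. The calculation gives a 25.8 kcal/mol barrier at ωB97M-V/def2-TZVP//B3LYP-D3(BJ)/def2-SVP in the gas phase, in electronic energy, above the separated molecules. The blind forecast of 26.0 kcal/mol for the barrier in electronic energy above the separated molecules at ωB97M-V/def2-TZVP//B3LYP-D3(BJ)/def2-SVP in the gas phase lies 0.2 kcal/mol over the calculated value and counts as a hit.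

The same geometries can be taken to other levels. With the saddle point and the minima on both sides kept as optimised at B3LYP-D3(BJ)/def2-SVP, the barrier in electronic energy above the separated molecules in the gas phase comes to 23.9 kcal/mol at B3LYP-D3(BJ)/def2-SVP, 29.9 kcal/mol at B3LYP/6-31G(d), 22.2 kcal/mol at B3LYP-D3(BJ)/6-31G(d), 20.5 kcal/mol at PBE0-D3(BJ)/def2-SVP and 25.8 kcal/mol at ωB97M-V/def2-TZVP. Each shift is counted against the level of the geometry. In electronic energy in the gas phase, the change from B3LYP-D3(BJ)/def2-SVP to B3LYP/6-31G(d)//B3LYP-D3(BJ)/def2-SVP raises the barrier, counted from the separated molecules, by 6.0 kcal/mol. In electronic energy in the gas phase, the change from B3LYP-D3(BJ)/def2-SVP to B3LYP-D3(BJ)/6-31G(d)//B3LYP-D3(BJ)/def2-SVP lowers the barrier, counted from the separated molecules, by 1.7 kcal/mol. In electronic energy in the gas phase, the change from B3LYP-D3(BJ)/def2-SVP to PBE0-D3(BJ)/def2-SVP//B3LYP-D3(BJ)/def2-SVP lowers the barrier, counted from the separated molecules, by 3.4 kcal/mol.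

The medium comes next, with two continuum models for each of two solvents. At B3LYP-D3(BJ)/def2-SVP, in electronic energy, a conductor-like polarizable continuum model of acetonitrile in place of the gas phase raises the barrier, counted from the separated molecules, by 1.6 kcal/mol. At B3LYP-D3(BJ)/def2-SVP, in electronic energy, the SMD (solvation model based on density) continuum model of acetonitrile in place of the gas phase raises the barrier, counted from the separated molecules, by 1.5 kcal/mol. At B3LYP-D3(BJ)/def2-SVP, in electronic energy, a conductor-like polarizable continuum model of toluene in place of the gas phase moves the barrier, counted from the separated molecules, by 0.8 kcal/mol: the two values count as about the same. At B3LYP-D3(BJ)/def2-SVP, in electronic energy, the SMD (solvation model based on density) continuum model of toluene in place of the gas phase moves the barrier, counted from the separated molecules, by 0.9 kcal/mol: the two values count as about the same.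

Where does the step lead? The step has a reaction energy of -2.1 kcal/mol at ωB97M-V/def2-TZVP//B3LYP-D3(BJ)/def2-SVP in the gas phase, in electronic energy, between the separate, relaxed molecules of the two sides. The blind forecast of -9.0 kcal/mol for the reaction energy in electronic energy between the separate, relaxed molecules of the two sides at ωB97M-V/def2-TZVP//B3LYP-D3(BJ)/def2-SVP in the gas phase lies 6.9 kcal/mol under the calculated value. The path has a reaction energy of 6.3 kcal/mol at ωB97M-V/def2-TZVP//B3LYP-D3(BJ)/def2-SVP in the gas phase, in electronic energy, between the minima at the two ends of the path. The same minima give a reaction energy of 13.4 kcal/mol at B3LYP-D3(BJ)/def2-SVP in the gas phase, in electronic energy, between the minima at the two ends of the path.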